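Two bonds have to be made in `C1C[N+:8]([O-:7])=[CH:2]C1.CCN(C)[C:1]#[N:6]>>CCN(C)[C:1]1=[N:6][C@H:2]2CCC[N:8]2[O:7]1`: C2-N6 and O7-C1. No bond is drawn as cut outright, yet C2-N8 drops to a single bond and N6-C1 drops from a triple to a double bond. As drawn, from left to right, this step is a 1,3-dipolar cycloaddition of a nitrone to a cyano group.

Take nothing on trust, and begin by reading the drawing atom by atom. The first partner, `[O-:7][N+:8]1=[CH:2]CCC1`, is a five-membered ring. In it N8 carries a positive formal charge, is double-bonded to C2 and bears O7, which carries a negative formal charge. The second partner, `CCN(C)[C:1]#[N:6]`, has C1 triply bonded to N6, and C1 also bears a nitrogen with an ethyl and a methyl group on it. That nitrogen stays on C1 in `CCN(C)[C:1]1=[N:6][C@H:2]2CCC[N:8]2[O:7]1`, which holds two five-membered rings sharing a bond. The new ring runs through C1, N6, C2, N8 and O7. O7-N8 is a single bond in the drawing of that molecule. An arrow shows two ends and nothing between them, and everything between them has to come from the calculation.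

The setting, unless another is named: electronic energy, B3LYP-D3(BJ)/def2-SVP, the gas phase, with a barrier measured from the complex of the two partners. By bond order is meant the Wiberg bond order in the IAO basis.

How far apart do C2 and N6 stand, and O7 and C1, near the start of the stretch? At 2% of the stretch of the path in which the bonds change, the electronic energy at B3LYP-D3(BJ)/def2-SVP in the gas phase is 6.9 kcal/mol above the complex of the two partners, with C2-N6 at 2.56 Å (bond order 0.05), O7-C1 at 2.54 Å (0.06).

Do C2-N6 and O7-C1 change together or one after the other? Along the path C2-N6 and O7-C1 change together. At what point does each of the two reach the midpoint of its change? C2-N6 reaches half of its change at 62% of the stretch of the path in which the bonds change, and O7-C1 reaches half of its change at 63% of that stretch. The path has a single stage.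

How high is the pass that C2, N6, O7 and C1 have to cross? The calculation gives a 16.3 kcal/mol barrier in electronic energy above the complex of the two partners at B3LYP-D3(BJ)/def2-SVP in the gas phase. Beside it stands a 17.0 kcal/mol barrier in electronic energy above the complex of the two partners at ωB97M-V/def2-TZVP//B3LYP-D3(BJ)/def2-SVP in the gas phase.

Where does the transition state lie? The transition state lies at 52% of the stretch of the path in which the bonds change. Look at C2-N6 and O7-C1 once more. At 52% of the stretch of the path in which the bonds change, the electronic energy at B3LYP-D3(BJ)/def2-SVP in the gas phase is 16.3 kcal/mol above the complex of the two partners, with C2-N6 at 2.08 Å (bond order 0.36), O7-C1 at 1.96 Å (0.36). The path goes on beyond the point at 52% of that stretch: the energy there is still 39.5 kcal/mol above the minimum at the product end of the path. Computed for the whole step is a -23.2 kcal/mol reaction energy in electronic energy between the minima at the two ends of the path at B3LYP-D3(BJ)/def2-SVP in the gas phase.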